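The question is how high the barrier of `[cH:2]1[cH:3][n:8][n:7][cH:6][n:11]1.CC(=O)N[CH:4]=[CH2:5]>>CC(=O)N[C@@H:4]1[C@H:3]2[CH:2]=[N:11][C@H:6]([N:7]=[N:8]2)[CH2:5]1` stands and which settings that number depends on.

In the ring of `[cH:2]1[cH:3][n:8][n:7][cH:6][n:11]1`, C3 carries one hydrogen and sits between C2 and N8, while C6 carries one hydrogen and sits between N7 and N11. In `CC(=O)N[CH:4]=[CH2:5]`, the acetamido group sits on C4, and C5 is the methylene end. Two bonds form, C3-C4 and C6-C5. C4-C5 drops to a single bond. N8-N7 rises to a double bond, and C2-N11 rises to a double bond. The drawn product is the bicycle `CC(=O)N[C@H]1C[C@@H]2N=C[C@H]1N=N2`. The step drawn here, read from left to right, is a Diels-Alder reaction of an azine with an alkene.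

From the structures one would expect the ring to act as the electron-poor partner and the alkene as the electron-rich one. The forecaster reasoned that the amide nitrogen would push electron density onto C5 and ease the barrier. The forecaster argued that this nitrogen would donate less than an amine because the carbonyl would share its lone pair. The forecaster expected the gain from the new bonds to outweigh the loss of two pi bonds and of the ring's stabilisation. The forecaster also thought the step would release less energy than an all-carbon counterpart.

What follows is electronic energy at ωB97M-V/def2-TZVP on geometries from B3LYP-D3(BJ)/def2-SVP in the gas phase wherever nothing else is named, with each barrier counted from the separated molecules. The calculation finds an 18.1 kcal/mol barrier in electronic energy above the separated molecules at ωB97M-V/def2-TZVP//B3LYP-D3(BJ)/def2-SVP in the gas phase. The blind forecast of 22.0 kcal/mol for the barrier in electronic energy above the separated molecules at ωB97M-V/def2-TZVP//B3LYP-D3(BJ)/def2-SVP in the gas phase lies 3.9 kcal/mol over the calculated value.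

Zero-point energy is the vibrational energy that a molecule keeps even at absolute zero. Its inclusion yields a 19.8 kcal/mol barrier in electronic energy with zero-point energy above the separated molecules at ωB97M-V/def2-TZVP//B3LYP-D3(BJ)/def2-SVP in the gas phase. Next comes a 19.0 kcal/mol barrier in enthalpy above the separated molecules at ωB97M-V/def2-TZVP//B3LYP-D3(BJ)/def2-SVP in the gas phase. The full thermal treatment reaches a 33.4 kcal/mol barrier in free energy (harmonic, 1 atm) above the separated molecules at ωB97M-V/def2-TZVP//B3LYP-D3(BJ)/def2-SVP in the gas phase. The treatment of the low modes then leads to a 33.7 kcal/mol barrier in free energy (low modes after Grimme, 1 atm) above the separated molecules at ωB97M-V/def2-TZVP//B3LYP-D3(BJ)/def2-SVP in the gas phase. Changing the standard state gives a 31.5 kcal/mol barrier in free energy (harmonic, 1 M) above the separated molecules at ωB97M-V/def2-TZVP//B3LYP-D3(BJ)/def2-SVP in the gas phase. That standard state with the same low modes gives a 31.8 kcal/mol barrier in free energy (low modes after Grimme, 1 M) above the separated molecules at ωB97M-V/def2-TZVP//B3LYP-D3(BJ)/def2-SVP in the gas phase.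

Now the electronic method: the barrier in electronic energy above the separated molecules in the gas phase, always with the saddle point and the minima on both sides as optimised at B3LYP-D3(BJ)/def2-SVP, comes to 14.2 kcal/mol at B3LYP-D3(BJ)/def2-SVP, 17.9 kcal/mol at B3LYP-D3(BJ)/def2-TZVP, 16.6 kcal/mol at ωB97X-D/def2-SVP and 18.1 kcal/mol at ωB97M-V/def2-TZVP. For the basis set alone, in electronic energy in the gas phase, the change from B3LYP-D3(BJ)/def2-SVP to B3LYP-D3(BJ)/def2-TZVP//B3LYP-D3(BJ)/def2-SVP raises the barrier, counted from the separated molecules, by 3.7 kcal/mol. For the functional alone, in electronic energy in the gas phase, the change from B3LYP-D3(BJ)/def2-SVP to ωB97X-D/def2-SVP//B3LYP-D3(BJ)/def2-SVP raises the barrier, counted from the separated molecules, by 2.4 kcal/mol.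

For acetonitrile, going from the gas phase to a conductor-like polarizable continuum model of acetonitrile at B3LYP-D3(BJ)/def2-SVP, in electronic energy, raises the barrier, counted from the separated molecules, by 1.3 kcal/mol, and going from the gas phase to the SMD (solvation model based on density) continuum model of acetonitrile at B3LYP-D3(BJ)/def2-SVP, in electronic energy, raises the barrier, counted from the separated molecules, by 1.6 kcal/mol. For toluene, going from the gas phase to a conductor-like polarizable continuum model of toluene at B3LYP-D3(BJ)/def2-SVP, in electronic energy, moves the barrier, counted from the separated molecules, by 0.7 kcal/mol, which counts as about the same, and going from the gas phase to the SMD (solvation model based on density) continuum model of toluene at B3LYP-D3(BJ)/def2-SVP, in electronic energy, raises the barrier, counted from the separated molecules, by 1.8 kcal/mol.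

The path ends with a -9.0 kcal/mol reaction energy in electronic energy between the minima at the two ends of the path at ωB97M-V/def2-TZVP//B3LYP-D3(BJ)/def2-SVP in the gas phase. The same path shows a -2.1 kcal/mol reaction energy in electronic energy between the minima at the two ends of the path at B3LYP-D3(BJ)/def2-SVP in the gas phase. The step yields a -16.9 kcal/mol reaction energy in electronic energy between the separate, relaxed molecules of the two sides at ωB97M-V/def2-TZVP//B3LYP-D3(BJ)/def2-SVP in the gas phase. The blind forecast of -18.0 kcal/mol for the reaction energy in electronic energy between the separate, relaxed molecules of the two sides at ωB97M-V/def2-TZVP//B3LYP-D3(BJ)/def2-SVP in the gas phase lies 1.1 kcal/mol under the calculated value and counts as a hit.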